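Only one bond has to be broken in `N#Cc1ccc([C:3]2=[CH:7][CH:2]=[CH:4][CH2:6][S:1]2)cc1>>N#Cc1ccc([C:3](/[CH:7]=[CH:2]\[CH:4]=[CH2:6])=[S:1])cc1`, namely S1-C6, and none has to be made. The step drawn here, read from left to right, is a six-electron ring opening of a 2H-thiopyran, in which the bond from sulfur to the saturated ring carbon breaks, to an open-chain thiocarbonyl compound with a cis middle double bond. The remaining changes lie in bonds that are already there: S1-C3 rises to a double bond, C6-C4 rises to a double bond and C2-C7 rises to a double bond, while C4-C2 drops to a single bond and C7-C3 drops to a single bond. The drawn reactant has a six-membered ring made up of S1, C3, C7, C2, C4 and C6, and C3 bears the cyanophenyl group on both sides of the arrow.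

The saddle point and the minima on both sides were optimised at B3LYP-D3(BJ)/def2-SVP, and every other level discussed here is a single point on those structures. How high is the barrier at the level of the geometry? What do the other levels give for these same structures? How far does each of them stand from the geometry's own level?

Barriers are counted from the reactant at its lowest located minimum; unless something else is named they are given in electronic energy, in the gas phase, at B3LYP-D3(BJ)/def2-SVP. The calculation yields a barrier of 27.0 kcal/mol in electronic energy above the reactant at its lowest located minimum at B3LYP-D3(BJ)/def2-SVP in the gas phase. The first of the single points brings a barrier of 26.6 kcal/mol in electronic energy above the reactant at its lowest located minimum at B3LYP/6-31G(d)//B3LYP-D3(BJ)/def2-SVP in the gas phase. Its neighbour, on the same basis set, brings a barrier of 26.5 kcal/mol in electronic energy above the reactant at its lowest located minimum at B3LYP-D3(BJ)/6-31G(d)//B3LYP-D3(BJ)/def2-SVP in the gas phase. The next functional enters with a barrier of 31.9 kcal/mol in electronic energy above the reactant at its lowest located minimum at ωB97X-D/6-311+G(d,p)//B3LYP-D3(BJ)/def2-SVP in the gas phase. Its second basis set gives a barrier of 33.5 kcal/mol in electronic energy above the reactant at its lowest located minimum at ωB97X-D/def2-TZVP//B3LYP-D3(BJ)/def2-SVP in the gas phase.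

Now the open-chain thiocarbonyl compound on the far side of the saddle point. The geometry's own level assigns the step a reaction energy of 16.2 kcal/mol in electronic energy between the reactant and the product, each at its lowest located minimum at B3LYP-D3(BJ)/def2-SVP in the gas phase. The two single points that come next assign it a reaction energy of 14.2 kcal/mol in electronic energy between the reactant and the product, each at its lowest located minimum at B3LYP/6-31G(d)//B3LYP-D3(BJ)/def2-SVP in the gas phase and a reaction energy of 15.7 kcal/mol in electronic energy between the reactant and the product, each at its lowest located minimum at B3LYP-D3(BJ)/6-31G(d)//B3LYP-D3(BJ)/def2-SVP in the gas phase. The remaining two assign it a reaction energy of 19.2 kcal/mol in electronic energy between the reactant and the product, each at its lowest located minimum at ωB97X-D/6-311+G(d,p)//B3LYP-D3(BJ)/def2-SVP in the gas phase and a reaction energy of 20.7 kcal/mol in electronic energy between the reactant and the product, each at its lowest located minimum at ωB97X-D/def2-TZVP//B3LYP-D3(BJ)/def2-SVP in the gas phase.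

That leaves the shifts of the barrier, taken in the order used above. For the first single point, going from B3LYP-D3(BJ)/def2-SVP to B3LYP/6-31G(d)//B3LYP-D3(BJ)/def2-SVP, in electronic energy in the gas phase, moves the barrier, counted from the reactant at its lowest located minimum, by 0.4 kcal/mol, which counts as about the same. For the second, going from B3LYP-D3(BJ)/def2-SVP to B3LYP-D3(BJ)/6-31G(d)//B3LYP-D3(BJ)/def2-SVP, in electronic energy in the gas phase, moves the barrier, counted from the reactant at its lowest located minimum, by 0.5 kcal/mol, which counts as about the same. For the third, going from B3LYP-D3(BJ)/def2-SVP to ωB97X-D/6-311+G(d,p)//B3LYP-D3(BJ)/def2-SVP, in electronic energy in the gas phase, raises the barrier, counted from the reactant at its lowest located minimum, by 4.9 kcal/mol. And for the fourth, going from B3LYP-D3(BJ)/def2-SVP to ωB97X-D/def2-TZVP//B3LYP-D3(BJ)/def2-SVP, in electronic energy in the gas phase, raises the barrier, counted from the reactant at its lowest located minimum, by 6.5 kcal/mol.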